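We start at the reactant end of the path, with the step as drawn on the board: `Fc1ccc([C@H:7]([CH:3]=[CH2:6])[O:2][C:4](C(F)(F)F)=[NH:5])cc1>>Fc1ccc(/[CH:7]=[CH:3]/[CH2:6][NH:5][C:4](C(F)(F)F)=[O:2])cc1`. As drawn, from left to right, this step is a [3,3]-sigmatropic rearrangement of an allylic imidate to an amide (the Overman type).

Let us read the left-hand structure atom by atom. C7 carries the benzene ring with the fluorine, one hydrogen, the oxygen O2 and a vinyl group, whose inner carbon is C3 and whose methylene end is C6. O2 is bonded to C4, and C4 carries the trifluoromethyl group and a double bond to N5, which bears one hydrogen.

Now the right-hand structure. N5 is bonded to C6 and to C4, C4 has a double bond to O2, and the carbon-carbon double bond stands between C7 and C3. C4 keeps the trifluoromethyl group and C7 keeps the ring with the fluorine. The three carbons C7, C3 and C6 are held by O2 at one end on the left and by N5 at the other end on the right.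

Set the two sides next to each other and the changes can be read off. N5-C6 forms and O2-C7 breaks. C4-O2 rises to a double bond, and N5-C4 drops to a single bond. C7-C3 rises to a double bond, and C3-C6 drops to a single bond. Written as a chain, N5, C4, O2, C7, C3 and C6 are six atoms in a row, and the new bond joins the two ends of that row, so a ring closes across them. In the calculation the reacting atoms at the transition state form a ring of six atoms, in a chair.

Three things are open for us. Where on the path does the transition state lie? How high does it stand? Do N5-C6 and O2-C7 change together, or one after the other?

For the energies along the way, the level is B3LYP-D3(BJ)/def2-SVP in the gas phase and the energies are given in electronic energy, unless something else is named; a barrier is counted from the minimum at the reactant end of the path. For the bonds, by bond order is meant the Wiberg bond order in the IAO basis.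

We keep two pairs of atoms in view: N5 with C6, the pair that has to become bonded, and O2 with C7, the pair that has to come apart. Here is our opening stop on the path. At 3% of the stretch of the path in which the bonds change the electronic energy at B3LYP-D3(BJ)/def2-SVP in the gas phase is 16.1 kcal/mol above the minimum at the reactant end of the path, with N5-C6 at 2.78 Å (bond order 0.02), O2-C7 at 1.53 Å (0.80).

Next we look for the top of the climb. Where is it? The transition state comes at 42% of the stretch of the path in which the bonds change, and judged by how far the bond changes have come, the transition state is central. How high is that top? The calculation has a barrier of 26.6 kcal/mol in electronic energy above the minimum at the reactant end of the path at B3LYP-D3(BJ)/def2-SVP in the gas phase. Right beside it we set a barrier of 32.5 kcal/mol in electronic energy above the minimum at the reactant end of the path at ωB97M-V/def2-TZVP//B3LYP-D3(BJ)/def2-SVP in the gas phase.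

Now we hold the two bonds against each other. How many stages lie between the two ends? The path has a single stage. As for the sequence, along the path O2-C7 changes before N5-C6. Each bond has its own mark on the path. For the bond that breaks, O2-C7 reaches half of its change at 31% of the stretch of the path in which the bonds change. For the bond that forms, N5-C6 reaches half of its change at 65% of that stretch.

Now we step over the top and look again at the same two pairs of atoms. At 49% of the stretch of the path in which the bonds change the electronic energy at B3LYP-D3(BJ)/def2-SVP in the gas phase is 26.2 kcal/mol above the minimum at the reactant end of the path, with N5-C6 at 2.30 Å (bond order 0.28), O2-C7 at 2.14 Å (0.24). The point at 49% of that stretch is not the path's end: its energy stands 49.1 kcal/mol above the minimum at the product end of the path. The calculation gives a reaction energy in electronic energy between the minima at the two ends of the path at B3LYP-D3(BJ)/def2-SVP in the gas phase that comes to -22.9 kcal/mol.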